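Which atoms change their bonds in this step, and what stands next to them?

Start from what is drawn: `C[Si](C)(C)C/[C:10](=[CH:5]/[N-:3][N+:7]#[C:2]C)[CH3:4]>>C[Si](C)(C)C[C:10](/[CH:5]=[N:3]\[N:7]=[CH:2]\C)=[CH2:4]`. The left side is a nitrile imine with a vinyl group on N3. C2 bears a methyl group and is triply bonded to N7, which carries the positive formal charge, while N3 carries the negative one. C5 bears one hydrogen and is double bonded to C10. C10 holds two further groups: a trimethylsilylmethyl group and the methyl group of C4, with H4 among the three hydrogens of C4.

As drawn, from left to right, this step is a [1,6] shift of hydrogen from a methyl group, cis to the dipole on the far carbon of the vinyl group, to the nitrile carbon of an N-vinyl nitrile imine, giving an azine. This shift is one of two rival steps of this nitrile imine, and this calculation does not show it to beat the other, ring closure to a 4H-pyrazole.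

The right side is a neutral azine with no formal charges. One bond is new, H4-C2, and one is gone, H4-C4: H4 passes from C4 to C2. C2 holds the former H4, its methyl group and N7, and it bears one hydrogen as drawn. N7-C2 drops to a double bond. C5-N3 rises to a double bond, and C5 keeps its one hydrogen as an imine carbon. C10-C5 drops to a single bond. C4-C10 rises to a double bond, and C4 stands as a methylene end with two hydrogens.

The comparison is of electronic energies in the gas phase; each reaction energy is taken between the reactant and the product, each at its lowest located minimum; the two levels differ in how the energy is computed, not in the structures: the geometries are those of B3LYP-D3(BJ)/def2-SVP. From B3LYP-D3(BJ)/def2-SVP to B3LYP-D3(BJ)/def2-TZVP this step's reaction energy goes from -19.9 kcal/mol to -21.1 kcal/mol; that is a shift of -1.2 kcal/mol. For this class (99 counted steps), shifts run from -1.9 kcal/mol to -0.7 kcal/mol in eight cases of ten, with a median of -1.4 kcal/mol; this step, not one of those counted, lies inside that span. On a further step of the class, the estimate of the reaction energy at B3LYP-D3(BJ)/def2-TZVP is the value at B3LYP-D3(BJ)/def2-SVP less 1.4 kcal/mol, with a margin of 0.7 kcal/mol (how far that span reaches from its median); such a margin covers the move from one level to the other and says nothing of the error left at the second. This step by the rule: -19.9 kcal/mol less 1.4 kcal/mol comes to -21.3 kcal/mol; the value computed at B3LYP-D3(BJ)/def2-TZVP is -21.1 kcal/mol; the two values lie 0.2 kcal/mol apart, inside the margin; taken over unchanged, the value at B3LYP-D3(BJ)/def2-SVP would lie 1.2 kcal/mol from the one at B3LYP-D3(BJ)/def2-TZVP.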